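The forecaster could see the two drawn reactants, the two bonds that change, and the method and medium in which the answer was wanted; no energy, length or charge from the calculation was before it. The structures are quickly read. Partner A is `[O-:5]O`, which bears O5, and partner B is `CO[CH2:1][Br:4]`, which bears C1 and Br4. O5 carries the formal negative charge and is bonded to a second oxygen that bears a hydrogen. C1 is a methylene carbon with two hydrogens, a methoxy oxygen and the bromine. The whole change is written `O[O-:5].CO[CH2:1][Br:4]>>CO[CH2:1][O:5]O.[Br-:4]`: O5-C1 forms, C1-Br4 breaks, and bromide leaves as a free anion.

The forecaster reasoned that this is a bimolecular substitution at a primary carbon. It reasoned that the lone pair of the neighbouring ether oxygen should stabilise positive character growing on the carbon, so that the bond to bromine should be weak and willing to lengthen. The second oxygen next to the attacking one was expected to sharpen the nucleophile and to bring the barrier down further. Bromide was thought to be a good leaving group whose charge the polar medium should carry. The forecaster assumed that the solvated anion would form no strongly bound complex ahead of the barrier, so that the separated reactants should be a fair reference. On these arguments it expected a positive barrier beneath that of a plain primary bromide. For the geometry, the forecaster pictured a carbocation-like arrangement. The bond to bromine should be clearly stretched, while the new bond to oxygen should still be long, since the nucleophile would not have to come close before the leaving group departs. The forecaster judged that the reaction should release much energy, and it concluded that the transition state would be early.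

The geometry comes first. In the optimised reactant, the bond to the leaving group shows a C1-Br4 distance of 2.06 Å at the reactant end of the path, and the saddle point has a C1-Br4 distance of 2.32 Å at the transition state. For this bond, the forecast of 2.50 Å for C1-Br4 was 0.18 Å too long. On the side of the incoming oxygen the calculation finds an O5-C1 distance of 2.56 Å, against an O5-C1 distance of 1.42 Å at the product end of the path. The blind forecast of 2.10 Å for O5-C1 at the transition state was 0.46 Å too short. The three reacting atoms make an angle O5-C1-Br4 of 162° at the transition state.

How far has each bond come at that point? Here charges are IAO charges and bond orders are Wiberg bond orders in the IAO basis, at B3LYP-D3(BJ)/ma-def2-SVP (with p functions on hydrogen). The saddle point carries a bond order of 0.13 for O5-C1 at the transition state and a bond order of 0.58 for C1-Br4. In terms of progress, O5-C1 has made 13% of its change in bond order, and C1-Br4 has made 33% of its change in bond order. On average the two forming and breaking bonds stand at 23% of their change in bond order. Regarding the position of the saddle point, the blind forecast that the transition state would be early holds: the saddle point is early. The leaving group bears a charge of -0.22 e on Br4 at the reactant end of the path and a charge of -0.51 e on Br4 at the transition state.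

The energies remain, and energies are given in electronic energy at ωB97M-V/def2-TZVP//B3LYP-D3(BJ)/ma-def2-SVP (with p functions on hydrogen) in a conductor-like polarizable continuum model of acetonitrile, unless something else is named, and a barrier is counted from the separated molecules; the geometries were optimised in that medium too. The substitution as a whole has a reaction energy in electronic energy between the separate, relaxed molecules of the two sides at ωB97M-V/def2-TZVP//B3LYP-D3(BJ)/ma-def2-SVP (with p functions on hydrogen) in a conductor-like polarizable continuum model of acetonitrile that comes to -54.2 kcal/mol. A split of the barrier into its parts is available: the 0.1 kcal/mol of electronic energy to distort partner A, the 3.0 kcal/mol of electronic energy to distort partner B and the electronic interaction energy of -5.0 kcal/mol between them add up to the barrier of -1.9 kcal/mol in electronic energy above the separated molecules at B3LYP-D3(BJ)/ma-def2-SVP (with p functions on hydrogen) in a conductor-like polarizable continuum model of acetonitrile. The refined single-point energy yields a -2.0 kcal/mol barrier in electronic energy above the separated molecules at ωB97M-V/def2-TZVP//B3LYP-D3(BJ)/ma-def2-SVP (with p functions on hydrogen) in a conductor-like polarizable continuum model of acetonitrile. Set beside that value, the blind forecast of 8.0 kcal/mol for the barrier in electronic energy above the separated molecules at ωB97M-V/def2-TZVP//B3LYP-D3(BJ)/ma-def2-SVP (with p functions on hydrogen) in a conductor-like polarizable continuum model of acetonitrile was 10.0 kcal/mol too high.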